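First glance, first thought: `CCC(=O)c1ccc([C:9]#[N+:8][S-:6])cc1.Br[C:1]#[CH:4]>>CCC(=O)c1ccc(-[c:9]2[n:8][s:6][cH:4][c:1]2Br)cc1`. The forecaster thought at once of the ring these two molecules would close. The step drawn here, read from left to right, is a 1,3-dipolar cycloaddition of a nitrile sulfide to an alkyne. Partner A is `CCC(=O)c1ccc([C:9]#[N+:8][S-:6])cc1`, which bears S6, N8 and C9, and partner B is `[CH:4]#[C:1]Br`, which bears C1 and C4.

Read the drawing with me before you reach for any number. In partner A, C9 carries the aryl ring and is tied to N8, and S6 stands at the far end of that short chain. In partner B, bromine stands on C1 and hydrogen on C4. Two bonds form, C9-C1 and S6-C4. The product holds a five-membered ring.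

So what would you forecast from this alone? The forecaster expected a strongly exothermic closure and concluded that the transition state should be early, with both forming bonds still long. And how high should the barrier be? It reasoned that the linear triple bond of partner B would have to bend, and that this should keep the barrier away from the very smallest values. What about the two contacts? The forecaster thought that the large sulfur atom would leave S6-C4 the longer contact in absolute distance. It reasoned that the bromine on C1 would stand against the aryl group at C9, and that C9-C1 would be slow to form.

Now open the calculation, and begin with the geometry of the saddle point. The optimised structure has a C9-C1 distance of 2.38 Å at the transition state, and the forecast of 2.30 Å for C9-C1 was 0.08 Å too short, which counts as a hit. Then comes the sulfur contact, with an S6-C4 distance of 2.66 Å. The forecast of 2.45 Å for S6-C4 was 0.21 Å too short. Where do these two bonds end up? The closed ring has a C9-C1 distance of 1.45 Å at the product end of the path and an S6-C4 distance of 1.72 Å.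

How far have the bonds come, then? By bond order is meant the Wiberg bond order in the IAO basis, by charge the IAO charge, at B3LYP-D3(BJ)/def2-SVP. You find C9-C1 with a bond order of 0.20 at the transition state and S6-C4 with a bond order of 0.25. Among the bonds already present, the same structure has C9-N8 with a bond order of 2.19 and C1-C4 with a bond order of 2.59. C9-C1 has made 17% of its change in bond order, and S6-C4 has made 21% of its change in bond order. The two forming bonds have made 19% of their change in bond order on average, and the blind forecast that the transition state would be early holds: this is an early transition state. The path runs in one stage, and at the transition state, S6-C4 and C9-C1 are about equally far along.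

Which way does charge travel on the way there? Partner A has given up 0.10 e of charge at the transition state, and partner B has taken up 0.10 e of charge at the transition state. The frontier orbitals belong beside that: the gap from the HOMO of partner B to the LUMO of partner A at B3LYP-D3(BJ)/def2-SVP, 4.7 eV, is smaller than the gap from the HOMO of partner A to the LUMO of partner B at B3LYP-D3(BJ)/def2-SVP, 6.0 eV.

Now to energies. Energies are given in electronic energy at ωB97M-V/def2-TZVP//B3LYP-D3(BJ)/def2-SVP in the gas phase, unless something else is named, and a barrier is counted from the separated molecules. What do the new shapes cost? Partner A asks for 13.5 kcal/mol of electronic energy to distort partner A into its transition-state shape at B3LYP-D3(BJ)/def2-SVP in the gas phase. Partner B needs 10.7 kcal/mol of electronic energy to distort partner B into its transition-state shape at B3LYP-D3(BJ)/def2-SVP in the gas phase. Against those two costs stands an electronic interaction energy of -15.0 kcal/mol between the two distorted partners at the transition state at B3LYP-D3(BJ)/def2-SVP in the gas phase. The 13.5 kcal/mol of electronic energy to distort partner A, the 10.7 kcal/mol of electronic energy to distort partner B and the electronic interaction energy of -15.0 kcal/mol between them add up to the barrier of 9.2 kcal/mol in electronic energy above the separated molecules at B3LYP-D3(BJ)/def2-SVP in the gas phase.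

And the whole step? Between the two ends lies a -90.9 kcal/mol reaction energy in electronic energy between the separate, relaxed molecules of the two sides at ωB97M-V/def2-TZVP//B3LYP-D3(BJ)/def2-SVP in the gas phase.

That leaves the climb itself. It comes out as a barrier of 12.2 kcal/mol in electronic energy above the separated molecules at ωB97M-V/def2-TZVP//B3LYP-D3(BJ)/def2-SVP in the gas phase. The blind forecast of 14.0 kcal/mol for the barrier in electronic energy above the separated molecules at ωB97M-V/def2-TZVP//B3LYP-D3(BJ)/def2-SVP in the gas phase was 1.8 kcal/mol too high, which counts as a hit.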